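The reactant `C=c1o[c:4](=C)[c:1]([OH:9])[cH:8]1` is a ring of five atoms, four carbons and one oxygen. C1 bears the hydroxyl group through O9. Its ring neighbours are C4, which carries a methylene group outside the ring and is bonded to the ring oxygen, and C8, which carries a hydrogen. A second methylene-bearing carbon lies between C8 and the ring oxygen.

What has to change to reach `[H]/[O+:9]=[C-:1]\[CH:8]1C(=C)O[C:4]1=C`? C1-C4 breaks and C4-C8 forms. C1 thereby leaves the ring and remains attached to C8 alone, still holding O9, while the ring that is left has four atoms. The product is drawn with a negative formal charge on C1 and a positive one on O9. At the saddle point the reacting atoms C1, C4 and C8 form a ring of three atoms.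

At what level were the structures found? Saddle point and both minima were optimised at B3LYP-D3(BJ)/def2-SVP, and every other level is a single point on those structures. The convention is this: unless something else is named, an energy here is an electronic energy at B3LYP-D3(BJ)/def2-SVP in the gas phase, and a barrier is counted from the minimum at the reactant end of the path.

How does the barrier respond when the dispersion term is taken out? The calculation finds that at B3LYP-D3(BJ)/def2-SVP, in electronic energy, the D3(BJ) dispersion term moves the barrier, counted from the minimum at the reactant end of the path, by 0.5 kcal/mol, which counts as about the same.

What happens on changing to the next level? According to the calculation, going from B3LYP-D3(BJ)/def2-SVP to M06-2X/def2-TZVP//B3LYP-D3(BJ)/def2-SVP, in electronic energy in the gas phase, lowers the barrier, counted from the minimum at the reactant end of the path, by 3.8 kcal/mol.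

And the remaining level? Here going from B3LYP-D3(BJ)/def2-SVP to ωB97M-V/def2-TZVP//B3LYP-D3(BJ)/def2-SVP, in electronic energy in the gas phase, lowers the barrier, counted from the minimum at the reactant end of the path, by 5.7 kcal/mol.

How high, then, is the barrier itself at each level? The calculation gives a barrier of 97.1 kcal/mol in electronic energy above the minimum at the reactant end of the path at B3LYP-D3(BJ)/def2-SVP in the gas phase. With the dispersion term left out it gives a barrier of 96.6 kcal/mol in electronic energy above the minimum at the reactant end of the path at B3LYP/def2-SVP//B3LYP-D3(BJ)/def2-SVP in the gas phase. Next comes a barrier of 93.3 kcal/mol in electronic energy above the minimum at the reactant end of the path at M06-2X/def2-TZVP//B3LYP-D3(BJ)/def2-SVP in the gas phase. The series closes with a barrier of 91.4 kcal/mol in electronic energy above the minimum at the reactant end of the path at ωB97M-V/def2-TZVP//B3LYP-D3(BJ)/def2-SVP in the gas phase.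

Where does the product minimum lie relative to the reactant minimum? The calculation gives an 82.7 kcal/mol reaction energy in electronic energy between the minima at the two ends of the path at B3LYP-D3(BJ)/def2-SVP in the gas phase. The same level minus its dispersion term gives an 82.0 kcal/mol reaction energy in electronic energy between the minima at the two ends of the path at B3LYP/def2-SVP//B3LYP-D3(BJ)/def2-SVP in the gas phase. Then comes a 79.9 kcal/mol reaction energy in electronic energy between the minima at the two ends of the path at M06-2X/def2-TZVP//B3LYP-D3(BJ)/def2-SVP in the gas phase. The calculation ends the series with a 75.6 kcal/mol reaction energy in electronic energy between the minima at the two ends of the path at ωB97M-V/def2-TZVP//B3LYP-D3(BJ)/def2-SVP in the gas phase.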